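In `c1ccc(-[c:9]2nc[cH:5][n:7][n:1]2)cc1.CC(=O)[C:3]#[CH:8]>>CC(=O)[c:3]1[cH:5]cn[c:9](-c2ccccc2)[cH:8]1.[N:7]#[N:1]` two bonds have to be made, C9-C8 and C5-C3, and two have to be broken, C9-N1 and N7-C5. The step drawn here, read from left to right, is a Diels-Alder reaction of a triazine or pyridazine with an alkyne in which dinitrogen leaves in the same kinetic step. From the saddle point the path followed at this level leads down to the aromatic ring and dinitrogen and passes the bicyclic adduct's geometry without stopping at a minimum. The ring on the left is a six-membered ring of three carbons and three nitrogens. N1 and N7 are neighbours in it. C9 is bonded to N1, carries the phenyl group, and has the third ring nitrogen, which bears no label, on its other side. C5 is bonded to N7, carries one hydrogen, and is bonded to the unlabelled ring carbon, which carries a hydrogen of its own. The partner is a small alkyne with C8 and C3 joined by the triple bond: C8 is the terminal carbon and holds a hydrogen, and C3 holds the acetyl group. On the right stand two molecules. One is dinitrogen, N7 and N1 joined by a triple bond, with neither atom bonded to carbon. The other is a pyridine, a six-membered ring of five carbons and one nitrogen. In it C9 has the phenyl group and is bonded to C8, C8 has its hydrogen and is bonded to C3, and C3 has the acetyl group and is bonded to C5. C5 has its hydrogen and is bonded to the unlabelled carbon, and the unlabelled nitrogen closes the ring on C9. C8-C3, the triple bond of the alkyne, is a ring bond of the pyridine. By reaction energy is meant the difference between the separate, relaxed molecules of the two sides; the geometries come from B3LYP-D3(BJ)/def2-SVP and stay the same at both levels; all energies are electronic energies in the gas phase. At B3LYP-D3(BJ)/def2-SVP this step's reaction energy is -100.7 kcal/mol; at ωB97M-V/def2-TZVP it is -102.7 kcal/mol: the reaction energy shifts by -2.0 kcal/mol. Over 156 counted steps of this class, the same change of level shifts the reaction energy by -2.1 kcal/mol in the median, by -3.2 kcal/mol to -1.1 kcal/mol in eight of ten; this step, one of those counted, lies inside that span. For a further step in this class, its reaction energy at B3LYP-D3(BJ)/def2-SVP less 2.1 kcal/mol stands for the one at ωB97M-V/def2-TZVP, give or take 1.1 kcal/mol (how far the span above reaches from its median); it is the shift's spread that the margin measures: how near either level comes to the true value is another matter. Worked on this step, -100.7 kcal/mol less 2.1 kcal/mol makes -102.8 kcal/mol, against -102.7 kcal/mol at ωB97M-V/def2-TZVP; the difference, 0.1 kcal/mol, is inside the margin.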